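`COC(OC)/[CH:1]=[CH:6]\[CH2:9][O:4][C:3]#[N:7]>>COC(OC)[C@@H:1]([CH:6]=[CH2:9])[N:7]=[C:3]=[O:4]`

`CC(C)O/[CH:1]=[CH:6]\[CH2:9][O:4][C:3]#[N:7]>>CC(C)O[C@@H:1]([CH:6]=[CH2:9])[N:7]=[C:3]=[O:4]`

As drawn, from left to right, either reaction is a [3,3]-sigmatropic rearrangement of an allylic cyanate or thiocyanate to an isocyanate or isothiocyanate.

Same in both: the allylic cyanate skeleton and the six atoms that react. C9 is a methylene carbon carrying O4, and O4 carries the cyano group, C3 triple-bonded to N7. C9 is joined to C6, and C6-C1 is the alkene double bond. In both reactions N7-C1 forms and O4-C9 breaks. In the same step C6-C1 drops to a single bond and C3-N7 to a double bond, while C9-C6 and C3-O4 each rise to a double bond. At the transition state the reacting atoms C1, C6, C9, O4, C3 and N7 form a ring of six atoms.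

One group changes, the one on C1. C1 is the alkene end that takes up N7, so the group sits directly on an atom that gains a bond. In the dimethoxymethyl member it is a carbon carrying one hydrogen and two methoxy groups, attached to C1 through that carbon. In the isopropoxy member it is an isopropyl group attached to C1 through an oxygen.

Each product is an isocyanate: N7, C3 and O4 stand in a row, with N7 on C1. C1 now also carries a hydrogen, the changed group and a vinyl group built from C6 and C9.

Two barriers that lie 1.0 kcal/mol or less apart count as too close to call; both members' barriers are counted from the reactant at its lowest located minimum; the kind of energy and the medium stay the same throughout: electronic energy, in the gas phase; no structure is optimised anew for either level: the geometries are those of B3LYP-D3(BJ)/def2-SVP.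

For the dimethoxymethyl member the barrier at M06-2X/def2-TZVP is 23.6 kcal/mol, for the isopropoxy member it is 15.5 kcal/mol: the two lie 8.1 kcal/mol apart, and the isopropoxy member has the lower barrier.

The dimethoxymethyl member comes to a barrier of 21.0 kcal/mol at ωB97M-V/def2-TZVP, the isopropoxy member to one of 13.1 kcal/mol; the isopropoxy member's is the lower by 7.9 kcal/mol.

From M06-2X/def2-TZVP to ωB97M-V/def2-TZVP the dimethoxymethyl member's barrier moves by -2.6 kcal/mol and the isopropoxy member's by -2.4 kcal/mol; the gap between the two, counted as the isopropoxy member's barrier less the dimethoxymethyl member's, changes from -8.1 kcal/mol to -7.9 kcal/mol, by 0.2 kcal/mol.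

Over 206 counted pairs, made of 148 reactions of this class, 2.4 kcal/mol is the median size of a barrier's move and 0.2 kcal/mol that of a gap's; eight of ten gaps move by 0.3 kcal/mol or less; of the 139 pairs whose gap is called at M06-2X/def2-TZVP, the order is kept at ωB97M-V/def2-TZVP by 134, turned round by none and too close to call for 5; this pair is among those counted.

Should a further pair of this class come up, the estimate of the gap at ωB97M-V/def2-TZVP is the gap at M06-2X/def2-TZVP, to within 0.3 kcal/mol in eight cases of ten; the barriers themselves move at least twice as far: 2.4 kcal/mol in the median against 0.2 kcal/mol; these numbers are on the change of level alone, not on how true either level is.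

For this pair the gap's move is 0.2 kcal/mol: within the 0.3 kcal/mol of eight in ten; the isopropoxy member has the lower barrier at M06-2X/def2-TZVP and at ωB97M-V/def2-TZVP alike: the order holds.

How often such an estimate holds was counted on some computed cases of the class; for further cases it may hold less often.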